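`C=[CH:6][NH:5][C:7](C)=[O:8]`

Both reactions keep the same skeleton: an acetamide nitrogen, N5, carries a vinyl group through C6, and the carbonyl carbon C7 sits between N5 and O8. In both, the vinyl carbon C6 is handed from nitrogen to oxygen. N5-C6 breaks, C6-O8 forms, and the four atoms N5, C6, O8 and C7 make up the ring at the transition state. The product in each case is an imidate with the N-H bond kept.

The hydrogen member is `C=[CH:6][NH:5][C:7](C)=[O:8]>>[H]/[N:5]=[C:7](/C)[O:8][CH:6]=C`. The hydroxy member is `C=[C:6](O)[NH:5][C:7](C)=[O:8]>>[H]/[N:5]=[C:7](/C)[O:8][C:6](=C)O`. The one change is the group on C6, a hydrogen in one and a hydroxy group in the other. C6 is the atom that gives up one bond and takes on the other, so the change sits right on a reacting atom.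

What does the hydroxy group do to the barrier? How are the two bonds at C6 placed at each saddle point? What does the step cost overall?

A word on conventions: barriers are counted from the reactant as the data set optimised it on its own; unless something else is named they are given in electronic energy, in the gas phase, at B3LYP-D3/TZVP. The energies are the RGD1 data set's own, at B3LYP-D3/TZVP; the set assigned each saddle point to its reaction with a trained classifier and reports no path followed from any of them at a DFT level; bond orders and charges are ours, at B3LYP-D3(BJ)/def2-SVP on the data set's geometries. For the barrier the calculation gives a plain answer: the barrier in electronic energy at B3LYP-D3/TZVP in the gas phase (above the reactant as the data set optimised it on its own) of the hydroxy member and that of the hydrogen member lie 0.5 kcal/mol apart, which counts as about the same.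

Now the two transition states. The bond that C6 gives up is N5-C6, and the calculation finds that N5-C6 at the transition state of the hydroxy member, 2.01 Å, is longer than that bond at the transition state of the hydrogen member, 1.87 Å. The bond that C6 takes on is C6-O8, and here C6-O8 at the transition state of the hydroxy member, 1.86 Å, is longer than that bond at the transition state of the hydrogen member, 1.79 Å.

Lengths alone do not tell how much of its change a bond has made. For that, the bond orders are of Wiberg's kind, in the IAO basis, at B3LYP-D3(BJ)/def2-SVP on the data set's geometries. Within the hydrogen member, the calculation finds that N5-C6 and C6-O8 are about equally far along at the transition state of the hydrogen member. Within the hydroxy member, at the transition state of the hydroxy member, C6-O8 is less advanced than N5-C6. How evenly do the two bonds change? By the calculation, the synchronicity at the transition state of the hydroxy member, 0.80, is smaller than that at the transition state of the hydrogen member, 0.96. On the average over both bonds, the mean share of their change in bond order that the two forming and breaking bonds have made at the transition state of the hydrogen member, 52%, and that at the transition state of the hydroxy member, 54%, are about the same, and the transition state is central in both members.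

That leaves the overall energy of the step, for which the calculation finds that the reaction energy in electronic energy at B3LYP-D3/TZVP in the gas phase (between the molecules of the two sides, each as the data set optimised it on its own) for the hydroxy member, 24.4 kcal/mol, is higher than that for the hydrogen member, 21.0 kcal/mol.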